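The forecaster in this case could see the structures, the bonds that change, the level and the medium; it could see no number from the calculation. The step as drawn reads `c1c(C2=NO[C@@H](CO[c:4]3c(F)c(c([cH:7][cH:3]3)F)C(N)=O)C2)c(Cl)ccc1.[C:1](F)(F)F>>FC1C(C(=O)N)=C(F)[C:4]([C@H:3]([C:1](F)(F)F)[CH:7]=1)OC[C@H]1CC(c2c(Cl)cccc2)=NO1`. As drawn, the step is an addition of a small carbon radical to a carbon of a six-membered aromatic ring. One bond forms, C3-C1, between the carbon of the trifluoromethyl radical and ring carbon C3 of the substrate. In the substrate C3 carries a hydrogen, and its ring neighbour C4 carries the oxygen of the side chain. In the product C3 is a saturated carbon bearing both that hydrogen and the trifluoromethyl group, and C3-C4 and C7-C3 are drawn as single bonds.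

The forecaster judged the trifluoromethyl radical to be strongly electrophilic and highly reactive. It reasoned that the strong new bond would make the transition state early, with C1 still distant from C3. The alkoxy group on C4 was thought to activate C3, and the two ring fluorines and the carboxamide group were expected to work against it. The forecaster concluded that these effects would roughly cancel. The forecaster assumed that a large polarizable molecule would add some dispersion attraction at the transition state. The barrier should therefore be positive, and C3-C1 should remain long at the transition state.

For the numbers that come next, the measure is gas-phase electronic energy, from the isolated molecules. The energies and structures rest on a neural network potential, OrbMol v2. The addition to C3 has a 2.1 kcal/mol barrier. The blind guess of 3.0 kcal/mol for the barrier turned out 0.9 kcal/mol too high. Between the two sides of the step, the calculation finds a reaction energy of -24.8 kcal/mol, between the separate, relaxed molecules of the two sides. A single initial conformer lies behind the barrier.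

The geometry comes as three pictures set side by side: the reactants, the saddle point and the product. Two ring bonds meet at C3, and the first picture has C3-C4 of length 1.39 Å at the path's start and a C7-C3 distance of 1.39 Å at the reactant end. The second picture has C3-C4 of length 1.41 Å in the transition structure and a C7-C3 distance of 1.41 Å at the saddle point. The third picture shows a C3-C4 separation of 1.50 Å at the path's product end, a C7-C3 distance of 1.50 Å at the product end and a C3-C1 distance of 1.54 Å at the path's product end. The new bond at the saddle point remains the final question, and the optimised structure has C3-C1 at 2.20 Å in the transition structure; the guess of 2.32 Å for C3-C1 came out 0.12 Å too long. The potential stands in for ωB97M-V/def2-TZVPD. The energy of the separated reactants was raised by four tenths of a kcal/mol, a correction fitted to DFT on related steps.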